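An ethyl group and a tert-butyl group sit on the two ends of the double bond in the five-membered ring of `CC[C:4]1=[C:8](C(C)(C)C)[O:5][C:6](=[O:3])[C:2]1=[O:9]`. The ethyl group stands on C4 and the tert-butyl group on C8. Next to C8 stands the ring oxygen O5, which leads on to C6. C6 bears the carbonyl oxygen O3 and is joined to C2, which bears the carbonyl oxygen O9. C2 closes the ring back to C4, so the two carbonyl carbons are direct neighbours.

The step as drawn is `CC[C:4]1=[C:8](C(C)(C)C)[O:5][C:6](=[O:3])[C:2]1=[O:9]>>CC[C:4]([C:8](C(C)(C)C)=[O:5])=[C:2]=[O:9].[C-:6]#[O+:3]`.

As drawn, from left to right, this step is a loss of carbon monoxide from a furan-2,3-dione to an alpha-oxoketene.

Which bonds must change? O5-C6 and C6-C2 break, and both of them belong to C6. That atom leaves with O3 as `[C-]#[O+]`, and the open chain `CC[C:4](=[C:2]=[O:9])[C:8](=[O:5])C(C)(C)C` remains. In that chain O5-C8 rises to a double bond, C2-C4 rises to a double bond, and C4-C8 drops to a single bond.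

Which of the two bonds to C6 should go first? From the structures the forecaster reasoned that O5-C6 would stretch first. It argued that O5 would collapse into a carbonyl with C8 as it let go of C6. It expected the ring double bond to shift toward C4, and it thought that this shift would help to build the ketene. The forecaster thought that the tert-butyl group on C8 would help to carry the positive character developing there. C6-C2 was thought to cleave cleanly only once C6 had acquired carbon monoxide character.

What shape should the path have? The forecaster expected C6-C2 to break in a second phase behind the saddle, giving a path in two stages.

Where should the saddle lie, and how high should it be? The forecaster reasoned that only one of the two bonds would be largely broken at the saddle. It expected the ketene to be far from formed there, and it concluded that the transition state would be central. The forecaster argued that cleaving an ester carbon-oxygen bond with no catalyst would have its price, and it expected that price to set the height of the barrier.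

Now the path itself. What follows is electronic energy at B3LYP-D3(BJ)/def2-SVP in the gas phase wherever nothing else is named, with each barrier counted from the minimum at the reactant end of the path. By bond order is meant the Wiberg bond order in the IAO basis, by charge the IAO charge.

The thing to watch along the way is the pair of bonds to C6. At 26% of the stretch of the path in which the bonds change the electronic energy at B3LYP-D3(BJ)/def2-SVP in the gas phase is 26.1 kcal/mol above the minimum at the reactant end of the path, with O5-C6 at 1.82 Å (bond order 0.50), C6-C2 at 1.82 Å (0.66).

Next comes the top of the climb. Where does the transition state lie? The transition state lies at 55% of the stretch of the path in which the bonds change. How far have the two bonds to C6 come there? At 55% of the stretch of the path in which the bonds change the electronic energy at B3LYP-D3(BJ)/def2-SVP in the gas phase is 34.7 kcal/mol above the minimum at the reactant end of the path, with O5-C6 at 2.13 Å (bond order 0.21), C6-C2 at 2.18 Å (0.28). The guess that only one of these bonds would be largely broken at the saddle does not hold: both are.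

How high is this top? In the calculation the climb comes out as a barrier of 34.7 kcal/mol in electronic energy above the minimum at the reactant end of the path at B3LYP-D3(BJ)/def2-SVP in the gas phase. Beside it stands a barrier of 34.1 kcal/mol in electronic energy above the minimum at the reactant end of the path at ωB97M-V/def2-TZVP//B3LYP-D3(BJ)/def2-SVP in the gas phase. The blind forecast of 31.0 kcal/mol for the barrier in electronic energy above the minimum at the reactant end of the path at B3LYP-D3(BJ)/def2-SVP in the gas phase was 3.7 kcal/mol too low.

Now the place of the saddle on the path. The blind forecast that the transition state would be central does not hold: judged by how far the bond changes have come, the transition state is late.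

The shape of the profile comes next. The forecast that the path would run in two stages does not hold: the path has a single stage.

As to the sequence of the two bonds to C6, the forecast that O5-C6 would change before C6-C2 along the path has the numbers leaning in its favour: the bond orders before and at the saddle put O5-C6 ahead, though it does not lead by enough on every measure for a firm call.

Beyond the saddle, the same pair of bonds is the thing to look at once more. At 76% of the stretch of the path in which the bonds change the electronic energy at B3LYP-D3(BJ)/def2-SVP in the gas phase is 33.2 kcal/mol above the minimum at the reactant end of the path, with O5-C6 at 2.31 Å (bond order 0.12), C6-C2 at 2.45 Å (0.12).

The point at 76% of that stretch is not the path's end: its energy stands 9.9 kcal/mol above the minimum at the product end of the path. The calculation gives a reaction energy of 23.3 kcal/mol in electronic energy between the minima at the two ends of the path at B3LYP-D3(BJ)/def2-SVP in the gas phase.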